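`CC[C:7]1=[CH:2][CH2:5][CH:1]=[C:11](C)[CH2:3]1>>CC[c:7]1[cH:2][cH:5][cH:1][c:11](C)[cH:3]1.[H][H]`

`CO[C:7]1=[CH:2][CH2:5][CH:1]=[C:11](C)[CH2:3]1>>CO[c:7]1[cH:2][cH:5][cH:1][c:11](C)[cH:3]1.[H][H]`

The two reactions drawn here belong to one class: read from left to right, each is a loss of dihydrogen from a cyclohexa-1,4-diene to an arene.

In both the ethyl member and the methoxy member the six-membered ring has the same framework: C7 is doubly bonded to C2, C1 is doubly bonded to C11, and the methylene carbons C5 and C3 link these two double bonds on opposite sides of the ring. C11 carries a methyl group in each. H5 departs from C5 and H3 from C3: the bonds H5-C5 and C3-H3 break, and the bond H5-H3 forms. The one group that differs sits on C7: an ethyl group, attached through carbon, in the ethyl member, and a methoxy group, attached through oxygen, in the methoxy member. C7 bears neither departing hydrogen; it is bonded directly to C3, and C2 stands between it and C5. Each member yields dihydrogen and a benzene ring that keeps its substituents on C7 and C11, with C3 between those two atoms.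

The kind of energy and the medium stay the same throughout: electronic energy, in the gas phase; either member's barrier starts from the reactant at its lowest located minimum; gaps of 1.0 kcal/mol or less are left uncalled; no structure is optimised anew for either level: the geometries are those of B3LYP-D3(BJ)/def2-SVP.

At B3LYP-D3(BJ)/def2-SVP the calculation gives 46.8 kcal/mol for the ethyl member and 49.2 kcal/mol for the methoxy member; between the two lies a gap of 2.4 kcal/mol, the ethyl member being the lower.

At B3LYP-D3(BJ)/def2-TZVP, the ethyl member has a barrier of 47.2 kcal/mol and the methoxy member one of 49.8 kcal/mol; the gap is 2.6 kcal/mol, and the lower barrier is the ethyl member's.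

Between B3LYP-D3(BJ)/def2-SVP and B3LYP-D3(BJ)/def2-TZVP the two barriers move by +0.4 kcal/mol (the ethyl member) and +0.6 kcal/mol (the methoxy member); with its sign, as the methoxy member's barrier less the ethyl member's, the gap reads +2.4 kcal/mol and then +2.6 kcal/mol: a move of 0.2 kcal/mol.

With 107 pairs of 71 reactions of this class counted, a single barrier moves by a median of 0.4 kcal/mol, the gap of a pair by a median of 0.1 kcal/mol, signs left aside; eight of ten gaps stay within 0.4 kcal/mol; among the 45 pairs with a called gap at B3LYP-D3(BJ)/def2-SVP the order is the same at B3LYP-D3(BJ)/def2-TZVP for 41, the other way round for none and too close to call for 4; this pair is one of those counted.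

With a further pair of the class in view, what the gap is at B3LYP-D3(BJ)/def2-SVP serves as the estimate at B3LYP-D3(BJ)/def2-TZVP, and eight of ten stay within 0.4 kcal/mol of that; a single barrier is another matter: its median move, 0.4 kcal/mol, is at least twice the gap's, 0.1 kcal/mol; none of these numbers says how accurate either level is.

Here the gap moves by 0.2 kcal/mol, which is within the allowance of 0.4 kcal/mol; the order of the two holds, with the ethyl member the lower at B3LYP-D3(BJ)/def2-SVP as at B3LYP-D3(BJ)/def2-TZVP.

How often such an estimate holds was counted on some computed cases of the class; for further cases it may hold less often.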